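Student: Which atoms react in this step, and what sits on them?

Tutor: Begin with the groups on the reacting atoms, as the drawing has them: `CS[CH:2]=[C:7]=O.C[C:5]1=[CH:1]C1>>CS[C@@H:2]1[C:7](=O)[C@H:1]2C[C@@:5]12C`.

The step drawn here, read from left to right, is a [2+2] cycloaddition of a ketene with an alkene to a cyclobutanone.

The ketene carries a methylthio group, bound through sulfur, and one hydrogen on C2, and the neighbouring C7 bears the ketene oxygen. Its partner is a cyclopropene: a three-membered ring with the double bond between C1 and C5 and a methylene carbon as the third ring atom. C5 bears a methyl group and C1 a hydrogen. C2-C5 forms between the outer ketene carbon and the methyl-bearing alkene carbon. C7-C1 forms between the central ketene carbon and the alkene carbon with the hydrogen. C2-C7 drops to a single bond, and C1-C5 drops to a single bond. The new four-membered ring runs C2, C7, C1, C5, and it shares C1-C5 with the three-membered ring.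

Every structure stays as optimised in the gas phase; a solvent model changes the energy alone; a barrier is counted from the separated molecules; all barriers rest on electronic energies from B3LYP-D3(BJ)/def2-SVP. The barrier of this step is 9.4 kcal/mol in the gas phase, 8.3 kcal/mol in a conductor-like polarizable continuum model of toluene, a shift of -1.1 kcal/mol with the change of medium. Looking at all 79 counted steps of this class, the barrier shifts by a median of -1.7 kcal/mol, in eight of ten steps by -3.1 kcal/mol to -0.9 kcal/mol; this step is one of the counted; it lies within that span. With a further step of the class in view, to get the barrier in the conductor-like model of toluene, take 1.7 kcal/mol off the one in the gas phase, plus or minus 1.4 kcal/mol (so far does the span reach from its median); no error of a continuum model is in that margin, only the spread of the shift; more than half of the median shift is margin here (1.4 kcal/mol of 1.7 kcal/mol): the direction carries to a further step, the size much less so. Carried out on this step, the rule gives 9.4 kcal/mol less 1.7 kcal/mol, that is 7.7 kcal/mol, while the conductor-like model of toluene gives 8.3 kcal/mol, so that 0.6 kcal/mol lies between the two, inside the margin; had nothing been taken off, 1.1 kcal/mol would lie between the two.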